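`N[C@@:3](O)([C:8](N)=[C:5]=O)[CH3:1]`

The bonds that change lie in a ring of four atoms, C1, C3, C8 and C5. In the reactant `N[C@@:3](O)([C:8](N)=[C:5]=O)[CH3:1]`, the methyl carbon C1 is bonded to C3, a carbon that also bears an amino group and a hydroxyl group. C3 is bonded to C8, which carries a second amino group and is drawn with a double bond to C5; C5 in turn is doubly bonded to an oxygen atom. In the product `N/[C:3](O)=[C:8](\N)[C:5](=O)[CH3:1]`, the methyl group stands on C5, which is now the carbon of an acetyl group.

Setting the two drawings side by side gives the list of changes. C1-C3 breaks and C1-C5 forms. C8-C5 drops to a single bond, and C3-C8 rises to a double bond. The amino and hydroxyl groups on C3, the amino group on C8 and the oxygen on C5 keep their places. The step is thus the shift of a methyl group between the two carbons that flank C8, and the ring of four atoms closes at the saddle point through the two partial bonds to C1.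

Several questions are open. How far is C1 from each of its two partners at the saddle point? How much bonding does it keep to either? What charge does the methyl carbon carry between them?

On the distances, the calculation gives that C1-C3 at the transition state, 2.17 Å, is longer than C1-C5, 2.08 Å. For what follows, the bond orders are of Wiberg's kind, in the IAO basis and the charges are IAO charges, at B3LYP-D3(BJ)/def2-SVP on the data set's geometries. The methyl carbon is held by a C1-C3 bond order of 0.38 at the transition state and a C1-C5 bond order of 0.37. In shares of the change, C1-C3 has made 61% of its change in bond order, and C1-C5 has made 37% of its change in bond order. The backbone of the ring shows a C8-C5 bond order of 1.49 and a C3-C8 bond order of 1.00. On the charges, the calculation finds C1 with a charge of -0.58 e, flanked by C3 with a charge of 0.41 e and C5 with a charge of 0.35 e.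

Does the saddle point look like one side or the other? The calculation gives that on average the two forming and breaking bonds stand at 49% of their change in bond order, and the saddle point is central.

What remains is the height of this saddle point and the energies of the two sides. For the energies, the level is B3LYP-D3/TZVP in the gas phase and the energies are given in electronic energy, unless something else is named; a barrier is counted from the reactant as the data set optimised it on its own. The energies are the RGD1 data set's own, at B3LYP-D3/TZVP; the set assigned the saddle point to this reaction with a trained classifier and reports no path followed from it at a DFT level; bond orders and charges are ours, at B3LYP-D3(BJ)/def2-SVP on the data set's geometries. The data set lists this step in the opposite direction: the side told here as the reactant is the one that it lists as the product, and the barrier told here is counted from the data set's own energies of the saddle point and of that side. For the methyl shift the calculation gives a barrier of 44.3 kcal/mol in electronic energy at B3LYP-D3/TZVP in the gas phase (above the reactant as the data set optimised it on its own). How do the two sides compare? The calculation gives a reaction energy of -37.6 kcal/mol in electronic energy at B3LYP-D3/TZVP in the gas phase (between the molecules of the two sides, each as the data set optimised it on its own). The way back, from the acetyl compound to the reactant, has an 81.9 kcal/mol reverse barrier in electronic energy at B3LYP-D3/TZVP in the gas phase (above the product as the data set optimised it on its own).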